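For the step `[C@@H]1([C@@H]([C@H:9]([O:8][C:5](=[O:3])C)[CH2:6][C@@H]1n1cc(C)c(=O)[nH]c1=O)CO)OC>>O=c1c(cn(c(=O)[nH]1)[C@H]1[CH:6]=[CH:9][C@H]([C@@H]1OC)CO)C.[OH:3][C:5](C)=[O:8]`, how high does the barrier lie, and how long are C9-O8 and O3-H6 at the saddle?

The forecaster pictured a cyclic transition state in which O3 would swing over to take H6 from C6 on the same ring face as the acetate. It expected C9-O8 to stretch there while a double bond would develop between C9 and C6. The forecaster reasoned that the bonds would change in one concerted act, with cleavage of C9-O8 more advanced than transfer of H6. It reasoned that charge would separate, with carbocation character on C9 and negative charge on the departing carboxylate oxygen. The forecaster argued that the gas phase would offer no stabilisation of this separation, and that the barrier would be raised by it. It judged that a secondary C9 would help compared with a primary ester. It expected the ring to pucker and bring H6 close to the acetate at little cost. The forecaster thought that the nitrogen substituent along with the methoxy and hydroxymethyl groups would withdraw electron density, and that this would disfavour positive charge at C9. It thought that the same withdrawal would slightly acidify H6. The forecaster expected a stretched C9-O8 in the transition structure because of advanced ionic cleavage at a secondary centre. It expected O3-H6 to be long compared with a normal hydroxyl bond, with H6 in flight.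

The reaction is a loss of acetic acid from an acetate.

Read off the drawing, O3-H6 forms while C9-O8 and C6-H6 break. C5-O3 turns into a single bond, O8-C5 becomes double, and C9-C6 rises to a double bond.

Both energies and geometries are those of OrbMol v2, a neural network potential. The potential aims to copy ωB97M-V with def2-TZVPD. A small network trained on like steps at the potential's target DFT level corrected each electronic energy. Energies are gas-phase electronic energy, counted from the starting minimum. The step carries a 7.6 kcal/mol reaction energy, between the path's two minima, where the products lie together as one complex. The calculation assigns it a barrier of 44.4 kcal/mol. The blind forecast of 46.0 kcal/mol for the barrier lies 1.6 kcal/mol over the calculated value. The path was traced from one starting conformer.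

Now the bonds. GFN2-xTB yielded the bond orders, of Wiberg's kind. The acetate carbon has C5-O3 with a bond order of 1.41 in the transition state, beside O8-C5 with a bond order of 1.49. The ring carries C9-C6 with a bond order of 1.37.

The departing hydrogen comes next, with C6-H6 with a bond order of 0.48. Computed lengths for that bond are a C6-H6 distance of 1.09 Å at the path's reactant end and a C6-H6 distance of 1.29 Å at the saddle.

The breaking bond to the acetate oxygen shows C9-O8 with a bond order of 0.24. The optimised structures give a C9-O8 separation of 1.46 Å at the path's start and a C9-O8 distance of 2.13 Å in the transition structure. The guess of 2.15 Å for C9-O8 is 0.02 Å longer than the calculated value.

Then comes the bond that forms, with O3-H6 with a bond order of 0.32. Its computed distances are an O3-H6 distance of 0.98 Å at the path's product end and an O3-H6 distance of 1.37 Å at the saddle point. The forecast of 1.30 Å for O3-H6 is 0.07 Å shorter than the calculated value. Zero-point energy is left out of the electronic energies, and a hydrogen moves in this step. Not drawn is a hydrogen bond at the saddle point and at the end, from a hydroxyl hydrogen to O8.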